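`COc1cccc(/N=N/[C@]2([C:1](C)=[O:7])N=C2C)c1.[IrH+:3]1<-2<-3<-4<-5(<-[NH:5](CC[O:2]1)C)<-[c]1(C)[c]5([c-]2([c]4([c]13C)C)C)C`

On both sides of this step the methoxy-substituted benzene ring, the azo link and the three-membered ring with its nitrogen and its methyl group stay as they are. Ir3 keeps its ring of five carbons, and Ir3, O2, the two methylene carbons and N5 form a five-membered ring at both ends of the step. Let us put the whole step on the board.

`COc1cccc(/N=N/[C@]2([C:1](C)=[O:7])N=C2C)c1.[IrH+:3]1<-2<-3<-4<-5(<-[NH:5](CC[O:2]1)C)<-[c]1(C)[c]5([c-]2([c]4([c]13C)C)C)C>>COc1cccc(/N=N/[C@]2([C@@H:1](C)[OH:7])N=C2C)c1.[Ir+:3]<-1<-2<-3<-45(<-[c]6(C)[c]1(C)[c-]2(C)[c]4(C)[c]63C)[O:2]CC[N:5]5C`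

The drawing shows a transfer of two hydrogens, one from iridium and one from nitrogen, to a carbonyl group. In the starting complex Ir3 holds pentamethylcyclopentadienyl and an amino alkoxide. The carbonyl group is C1 and O7, and C1 carries a methyl group and joins the three-membered ring at the carbon that also bears the azo link. The neural network potential OrbMol v2 yielded structures and energies. On the metal side, N5 carries a methyl group alongside H5, and Ir3 carries H3. As the drawing has it, C1-H3 and O7-H5 form, and Ir3-H3 and N5-H5 break.

The drawing leaves us some questions, and we take them in turn. Do the charges on the board leave the complex charged overall? The charges drawn on the metal and on its ring cancel, and the complex is neutral. Do the partners part company once the hydrogens have crossed? At the start and at the end the two molecules make up one complex. Do the hydrogens cross in step, or does one lead at the top? The hydride still bridges metal and carbon at the transition state, nearer to carbon, while the proton is on the move.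

Now we walk the atoms through the three points, starting with H3. Ir3-H3 is 1.61 Å at the outset and 1.98 Å at the top, and at the top C1-H3 is 1.20 Å, at the finish 1.10 Å. At the top the angle Ir3-H3-C1 comes to 152°. We turn to H5. At the outset N5-H5 is 1.02 Å, at the top 1.15 Å, and at the finish O7-H5 is 0.98 Å. The saddle-point length of O7-H5 is left out, as the method fixes it less well. O7-C1 goes from 1.21 Å at the outset to 1.33 Å at the top and to 1.41 Å at the finish. The metal's own ring bonds come last on the board. At the outset Ir3-N5 is 2.16 Å, at the top 2.10 Å, at the finish 1.97 Å, and at the outset Ir3-O2 is 2.06 Å, at the top 2.00 Å, at the finish 1.96 Å.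

What does the climb cost, and where does the end sit against the start? OrbMol v2 aims to copy ωB97M-V/def2-TZVPD, and a small network trained at this level on like steps corrected its electronic energies. Zero-point energy is left out of the electronic energies, while a hydrogen moves in this step. The measure is gas-phase electronic energy, from the first minimum. The path crosses a saddle point 16.1 kcal/mol above the start. Just one starting conformer and arrangement of the partners was followed. The end lies 1.7 kcal/mol above the start. The end then sits under an activation barrier of 14.4 kcal/mol for the way back.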